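Bonds to make and break in `C[C@:5]1(c2cccnc2)[CH:9]=[CH:6][C:1]1=O>>C/[C:5](c1cccnc1)=[CH:9]\[CH:6]=[C:1]=O`: C1-C5 breaks, and the new bonds on the product side are second bonds between atoms already joined. As drawn, from left to right, this step is an electrocyclic ring opening of a cyclobutenone to a vinylketene. The reactant is a four-membered carbocycle bearing a ketone and one ring double bond. C1 is the carbonyl carbon, bonded to the oxygen, to C6 and to C5. C6 and C9 are the two alkene carbons, with one hydrogen on each. C5 carries a methyl group and a pyridine ring, attached through the ring carbon two bonds from the nitrogen, and it is drawn as a stereocentre of defined configuration. The product, an isomer of the reactant, is an open chain of those four carbons. C1-C6 rises to a double bond, giving the ketene unit, in which C1 has double bonds to both C6 and the oxygen. C9-C5 rises to a double bond, and C6-C9 drops to a single bond. C5 now has three neighbours, the methyl group, the pyridine ring and C9, and its stereocentre is gone. The new alkene is drawn with a defined geometry: the methyl group and C6 stand on the same side, the pyridine ring on the other. By reaction energy is meant the difference between the minima at the two ends of the path; the geometries come from B3LYP-D3(BJ)/def2-SVP and stay the same at both levels; the comparison is of electronic energies in the gas phase. At M06-2X/def2-TZVP this step's reaction energy is -7.1 kcal/mol; at ωB97M-V/def2-TZVP it is -3.6 kcal/mol; the shift is +3.5 kcal/mol. For this class (127 counted steps), the median shift is +2.6 kcal/mol, with eight of ten between +2.1 kcal/mol and +3.4 kcal/mol; among those counted, this step lies over that span. Given a further step of the class, the reaction energy at ωB97M-V/def2-TZVP is estimated as the one at M06-2X/def2-TZVP plus 2.6 kcal/mol, allowing 0.8 kcal/mol, that span's farthest reach from its median; the margin is on the shift between the two levels alone, not on how accurate either level is. For this step the rule yields -7.1 kcal/mol plus 2.6 kcal/mol, that is -4.5 kcal/mol, against -3.6 kcal/mol at ωB97M-V/def2-TZVP, 0.9 kcal/mol away, outside the margin.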